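Which groups sit on the reacting atoms in `CCC(=O)[CH2:3][C@@H:4](CC)[O:8][C:7](SC)=[S:2]>>CCC(=O)/[CH:3]=[CH:4]/CC.CS[C:7](=[O:8])[SH:2]`? C3 is a methylene carbon joined to a ketone carbonyl, and it carries H3. C4 bears an ethyl group and O8. O8 leads to C7, which holds the doubly bonded sulfur S2 and a methylthio group. Reading the two sides against each other, H3-S2 forms, H3-C3 breaks and C4-O8 breaks. C3-C4 rises to a double bond, O8-C7 rises to a double bond and C7-S2 drops to a single bond. At the transition state the reacting atoms form a ring of six atoms. As drawn, from left to right, this step is a Chugaev elimination.

What does this cost? The forecaster reasoned that the ketone would make H3 acidic. Charge developing on C3 should spread onto the ketone oxygen and should lower the barrier against a substrate without that ketone. The forecaster argued that the conjugated alkene would stabilise the transition state as well. The s-cis shape should cost something in return. The forecaster concluded that the barrier would lie somewhat below that of an unactivated substrate.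

And what of the energy balance? The forecaster reasoned that a new carbon-carbon pi bond and a new sulfur-hydrogen bond would pay for the carbon-oxygen and carbon-hydrogen bonds lost. The carbonyl replacing the thiocarbonyl should bring a further gain, and the conjugated product should help too. The forecaster concluded that the electronic energy change would be modestly downhill.

What must be fixed before any number can be trusted? The level is ωB97M-V/def2-TZVP//B3LYP-D3(BJ)/def2-SVP in the gas phase, the energies are given in electronic energy and a barrier is counted from the reactant at its lowest located minimum, unless something else is named. How high is the saddle point on that convention? The calculation finds a 37.9 kcal/mol barrier at ωB97M-V/def2-TZVP//B3LYP-D3(BJ)/def2-SVP in the gas phase, in electronic energy, above the reactant at its lowest located minimum. The blind forecast of 32.0 kcal/mol for the barrier in electronic energy above the reactant at its lowest located minimum at ωB97M-V/def2-TZVP//B3LYP-D3(BJ)/def2-SVP in the gas phase turned out 5.9 kcal/mol too low.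

Is the bare electronic number the one to quote? Zero-point energy brings in a 33.2 kcal/mol barrier at ωB97M-V/def2-TZVP//B3LYP-D3(BJ)/def2-SVP in the gas phase, in electronic energy with zero-point energy, above the reactant at its lowest located minimum. Enthalpy then shows a 33.4 kcal/mol barrier at ωB97M-V/def2-TZVP//B3LYP-D3(BJ)/def2-SVP in the gas phase, in enthalpy, above the reactant at its lowest located minimum. Free energy comes next, as a 32.2 kcal/mol barrier at ωB97M-V/def2-TZVP//B3LYP-D3(BJ)/def2-SVP in the gas phase, in free energy (harmonic, 1 atm), above the reactant at its lowest located minimum. The other standard state gives a 32.2 kcal/mol barrier at ωB97M-V/def2-TZVP//B3LYP-D3(BJ)/def2-SVP in the gas phase, in free energy (harmonic, 1 M), above the reactant at its lowest located minimum. What of the soft vibrations? The treatment of low modes after Grimme gives each vibration an entropy between that of a harmonic oscillator and that of a free rotor, closer to the rotor the softer the vibration, while zero-point energy and enthalpy stay harmonic. That treatment yields a 32.6 kcal/mol barrier at ωB97M-V/def2-TZVP//B3LYP-D3(BJ)/def2-SVP in the gas phase, in free energy (low modes after Grimme, 1 atm), above the reactant at its lowest located minimum. With the other standard state the result is a 32.6 kcal/mol barrier at ωB97M-V/def2-TZVP//B3LYP-D3(BJ)/def2-SVP in the gas phase, in free energy (low modes after Grimme, 1 M), above the reactant at its lowest located minimum.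

Does the path itself start from that lowest minimum? A second starting point gives a 34.2 kcal/mol barrier at ωB97M-V/def2-TZVP//B3LYP-D3(BJ)/def2-SVP in the gas phase, in electronic energy, above the minimum at the reactant end of the path.

Where does the step lead? The path closes on a reaction energy of 2.3 kcal/mol at ωB97M-V/def2-TZVP//B3LYP-D3(BJ)/def2-SVP in the gas phase, in electronic energy, between the minima at the two ends of the path. The geometry method has a reaction energy of 1.2 kcal/mol at B3LYP-D3(BJ)/def2-SVP in the gas phase, in electronic energy, between the minima at the two ends of the path. The separated products show a reaction energy of 11.9 kcal/mol at ωB97M-V/def2-TZVP//B3LYP-D3(BJ)/def2-SVP in the gas phase, in electronic energy, between the separate, relaxed molecules of the two sides. The blind forecast of -7.0 kcal/mol for the reaction energy in electronic energy between the separate, relaxed molecules of the two sides at ωB97M-V/def2-TZVP//B3LYP-D3(BJ)/def2-SVP in the gas phase turned out 18.9 kcal/mol too low.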